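Let us start with what is drawn on the board. The reactant is `CC(C)C1(O)CC=NO1`, with labels `C[CH:7](C)[C:2]1(O)C[CH:4]=[N:5][O:9]1`. It is a ring of five atoms. C2 carries a hydroxyl group and the isopropyl group, whose central carbon is C7, and C2 is also bonded to the ring oxygen O9. One ring methylene separates C2 from C4. C4 is doubly bonded to N5, and N5 is bonded to O9. In the product `C[CH:7](C)[C@@H:4]1C[C-:2](O)[O+:9]=[N:5]1` the isopropyl group stands on C4. So C2-C7 breaks and C7-C4 forms, while in the drawing C4-N5 drops to a single bond and N5-O9 rises to a double bond. The drawing puts a negative formal charge on C2 and a positive one on O9. The reacting atoms form a ring of four atoms at the transition state.

What would we say from the drawings alone? A forecaster who saw only the structures pictured the shift as a bridged arrangement of C2, C7 and C4. It reasoned that the breaking and the forming would be one coupled motion, so that the two bonds should change together. It expected a single transition state and a path in one continuous stage. The forecaster judged the product to be a high-energy species like an ylide, and it thought that giving up the double bond at C4 would be costly. It reasoned that the step should therefore cost much energy and that the transition state should come late. The forecaster argued that a saturated alkyl carbon migrates reluctantly, and it saw no cationic or radical centre that could push the shift. It therefore expected a very large barrier.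

Now we walk along the path, and we need two conventions. On energies, the level is B3LYP-D3(BJ)/def2-SVP in the gas phase and the energies are given in electronic energy, unless something else is named; a barrier is counted from the minimum at the reactant end of the path. On the bonds, by bond order is meant the Wiberg bond order in the IAO basis, by charge the IAO charge.

We look at the two carbon-carbon distances around C7 near the start of the stretch: at 3% of the stretch of the path in which the bonds change the electronic energy at B3LYP-D3(BJ)/def2-SVP in the gas phase is 32.9 kcal/mol above the minimum at the reactant end of the path, with C7-C4 at 2.77 Å (bond order 0.01), C2-C7 at 1.79 Å (0.85).

Where does the top come? The calculation says that the transition state comes at 67% of the stretch of the path in which the bonds change. On the position: the blind forecast that the transition state would be late does not hold: judged by how far the bond changes have come, the transition state is central.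

How high is it there? The calculation gives a barrier of 79.3 kcal/mol in electronic energy above the minimum at the reactant end of the path at B3LYP-D3(BJ)/def2-SVP in the gas phase. Beside it stands a barrier of 85.7 kcal/mol in electronic energy above the minimum at the reactant end of the path at ωB97M-V/def2-TZVP//B3LYP-D3(BJ)/def2-SVP in the gas phase. On the height: the blind forecast of 52.0 kcal/mol for the barrier in electronic energy above the minimum at the reactant end of the path at B3LYP-D3(BJ)/def2-SVP in the gas phase came out 27.3 kcal/mol too low.

Next we look at the same two distances just past the top, where the isopropyl carbon sits between its old and its new partner: at 75% of the stretch of the path in which the bonds change the electronic energy at B3LYP-D3(BJ)/def2-SVP in the gas phase is 77.9 kcal/mol above the minimum at the reactant end of the path, with C7-C4 at 2.08 Å (bond order 0.55), C2-C7 at 2.51 Å (0.18).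

How does each bond pace itself? C2-C7 reaches half of its change at 53% of the stretch of the path in which the bonds change. C7-C4 reaches half of its change at 71% of that stretch. On the sequence: the blind forecast that the two bonds would change together along the path is one that the numbers lean against: they put the breaking of C2-C7 ahead, though not by enough on every measure for a firm call.

That leaves the form of the path as a whole: the forecast that the path would run in one stage holds: the path has a single stage.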